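A: Start from the drawing, `[H]/N=[C:2](/N)[N:6](N)/[C:9](N)=[N:3]/C`. C2 carries an imine nitrogen with its hydrogen and an amino group, and it is bonded to N6. N6 bears an amino group of its own and is also bonded to C9. C9 holds another amino group and a double bond to N3, and N3 carries the methyl group.

B: And the product?

A: `[H]/N=[C:2](/N)[N:3](C)/[C:9](N)=[N:6]/N`. The amidine carbon C2 has changed its nitrogen. C2-N3 forms and N6-C2 breaks. As drawn, N6-C9 rises to a double bond and C9-N3 drops to a single bond. The methyl group stays on N3 and the amino group stays on N6.

B: So C2 travels across the unit made of N6, C9 and N3. Which atoms take part at the saddle point?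

A: C2, N6, C9 and N3. At the saddle point the reacting atoms form a ring of four atoms.

B: Where do the geometries come from?

A: The saddle point and the minima on both sides were optimised at B3LYP-D3(BJ)/def2-SVP in the gas phase. Every other level is a single point on those structures.

B: Then two things are open. How high is the barrier at the geometry's own level? What do the other levels give for the same saddle point?

A: The convention comes ahead of any energy: energies are given in electronic energy at B3LYP-D3(BJ)/def2-SVP in the gas phase, unless something else is named, and a barrier is counted from the minimum at the reactant end of the path.

B: Good. Now the barriers.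

A: For this migration of C2, with the saddle point and the minima on both sides kept as optimised at B3LYP-D3(BJ)/def2-SVP, the barrier in electronic energy above the minimum at the reactant end of the path in the gas phase comes to 49.6 kcal/mol at B3LYP-D3(BJ)/def2-SVP, 49.2 kcal/mol at B3LYP/def2-SVP and 47.8 kcal/mol at ωB97M-V/def2-TZVP.

B: And the reaction energies, level by level?

A: The geometry's own level yields a 4.3 kcal/mol reaction energy in electronic energy between the minima at the two ends of the path at B3LYP-D3(BJ)/def2-SVP in the gas phase. Next comes a 4.4 kcal/mol reaction energy in electronic energy between the minima at the two ends of the path at B3LYP/def2-SVP//B3LYP-D3(BJ)/def2-SVP in the gas phase. The third value is a 2.6 kcal/mol reaction energy in electronic energy between the minima at the two ends of the path at ωB97M-V/def2-TZVP//B3LYP-D3(BJ)/def2-SVP in the gas phase.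

B: Back to the barrier. What are the shifts against the geometry's own level, in the same order?

A: For the level that leaves the dispersion term out, in electronic energy in the gas phase, the change from B3LYP-D3(BJ)/def2-SVP to B3LYP/def2-SVP//B3LYP-D3(BJ)/def2-SVP moves the barrier, counted from the minimum at the reactant end of the path, by 0.4 kcal/mol, which counts as about the same.

B: And the remaining one?

A: There, in electronic energy in the gas phase, the change from B3LYP-D3(BJ)/def2-SVP to ωB97M-V/def2-TZVP//B3LYP-D3(BJ)/def2-SVP lowers the barrier, counted from the minimum at the reactant end of the path, by 1.9 kcal/mol.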